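The bonds to make and break come straight off the drawing: `C[C:9]1=[N+:2]([O-:1])CCC1.c1cc([C:3]#[CH:8])ccn1>>C[C@:9]12CCC[N:2]1[O:1][C:3](c1ccncc1)=[CH:8]2`. Two bonds form, C9-C8 and O1-C3. None breaks outright. C9-N2 drops to a single bond. C8-C3 drops to a double bond. The step drawn here, read from left to right, is a 1,3-dipolar cycloaddition of a nitrone to an alkyne.

I place the groups before I go on. C9 carries the methyl group and closes a ring through N2 and three methylene carbons. N2 bears the formal plus charge, O1 the formal minus charge. C3 carries the pyridine ring. C8 is the alkyne end with its hydrogen. So C9 pairs with C8, and O1 pairs with C3. In the product C9 holds four single bonds, and the double bond lies between C3 and C8. I commit to that map.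

At the saddle point the reacting atoms C9, N2, O1, C3 and C8 form a ring of five atoms. The saddle point and the minima on both sides were optimised at B3LYP-D3(BJ)/def2-SVP. Every other level I use is a single point on those geometries.

Now my questions. How high does the saddle point stand at the level of the geometry? How far does that number differ at each other level? And what is the reaction energy at each?

I fix my frame: the setting, unless another is named: electronic energy, B3LYP-D3(BJ)/def2-SVP, the gas phase, with a barrier measured from the separated molecules. The calculation gives a barrier of 7.8 kcal/mol above the separated molecules, in electronic energy at B3LYP-D3(BJ)/def2-SVP in the gas phase. Beside it I write a reaction energy that comes to -47.5 kcal/mol between the separate, relaxed molecules of the two sides, in electronic energy at B3LYP-D3(BJ)/def2-SVP in the gas phase. That is my reference.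

Now one functional with two basis sets. For the first basis set I get a barrier of 10.2 kcal/mol above the separated molecules, in electronic energy at M06-2X/6-31G(d)//B3LYP-D3(BJ)/def2-SVP in the gas phase. The two ends of the step are then separated by a reaction energy that comes to -53.6 kcal/mol between the separate, relaxed molecules of the two sides, in electronic energy at M06-2X/6-31G(d)//B3LYP-D3(BJ)/def2-SVP in the gas phase. I note the shift: in electronic energy in the gas phase, the change from B3LYP-D3(BJ)/def2-SVP to M06-2X/6-31G(d)//B3LYP-D3(BJ)/def2-SVP raises the barrier, counted from the separated molecules, by 2.4 kcal/mol.

Same functional, second basis set. On the same geometries I now have a barrier of 12.8 kcal/mol above the separated molecules, in electronic energy at M06-2X/6-311+G(d,p)//B3LYP-D3(BJ)/def2-SVP in the gas phase. For the two ends I write down a reaction energy that comes to -47.3 kcal/mol between the separate, relaxed molecules of the two sides, in electronic energy at M06-2X/6-311+G(d,p)//B3LYP-D3(BJ)/def2-SVP in the gas phase. I note the shift again: in electronic energy in the gas phase, the change from B3LYP-D3(BJ)/def2-SVP to M06-2X/6-311+G(d,p)//B3LYP-D3(BJ)/def2-SVP raises the barrier, counted from the separated molecules, by 5.0 kcal/mol.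

Another functional now, on the same basis set. Here I have a barrier of 13.9 kcal/mol above the separated molecules, in electronic energy at ωB97X-D/6-311+G(d,p)//B3LYP-D3(BJ)/def2-SVP in the gas phase. With it goes a reaction energy that comes to -46.2 kcal/mol between the separate, relaxed molecules of the two sides, in electronic energy at ωB97X-D/6-311+G(d,p)//B3LYP-D3(BJ)/def2-SVP in the gas phase. And the shift: in electronic energy in the gas phase, the change from B3LYP-D3(BJ)/def2-SVP to ωB97X-D/6-311+G(d,p)//B3LYP-D3(BJ)/def2-SVP raises the barrier, counted from the separated molecules, by 6.1 kcal/mol.

Last comes one more functional, with its own basis set. I get a barrier of 12.9 kcal/mol above the separated molecules, in electronic energy at ωB97M-V/def2-TZVP//B3LYP-D3(BJ)/def2-SVP in the gas phase. With it goes a reaction energy that comes to -48.9 kcal/mol between the separate, relaxed molecules of the two sides, in electronic energy at ωB97M-V/def2-TZVP//B3LYP-D3(BJ)/def2-SVP in the gas phase. One shift remains: in electronic energy in the gas phase, the change from B3LYP-D3(BJ)/def2-SVP to ωB97M-V/def2-TZVP//B3LYP-D3(BJ)/def2-SVP raises the barrier, counted from the separated molecules, by 5.1 kcal/mol.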